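`CC(C)C[C:3]1=[CH:5][CH2:8][C:4](=[O:7])[CH2:9]1`

Which bonds have to be made and broken at C4, C8 and C9? Read them off the drawing: `CC(C)C[C:3]1=[CH:5][CH2:8][C:4](=[O:7])[CH2:9]1>>CC(C)C[C:3]([CH:5]=[CH2:8])=[CH2:9].[C-:4]#[O+:7]`. As drawn, from left to right, this step is a cheletropic loss of carbon monoxide from a cyclic ketone to a diene. What do you have on the left? A cyclic ketone, `CC(C)C[C:3]1=[CH:5][CH2:8][C:4](=[O:7])[CH2:9]1`, with five atoms in its ring. Take that ring atom by atom. C4 carries O7 by a double bond and is joined to the methylene carbons C8 and C9. C8 is bonded to C5, which bears one hydrogen. C9 is bonded to C3, which bears an isobutyl group, and C3 and C5 share the ring's double bond. And on the right? You have two molecules: the open-chain diene `[CH2:8]=[CH:5][C:3](=[CH2:9])CC(C)C` and carbon monoxide, `[C-:4]#[O+:7]`. Which bonds are gone? C8-C4 and C9-C4 break, and C4 leaves the ring with O7. What is new? C8-C5 rises to a double bond, C3-C9 rises to a double bond, and C5-C3 drops to a single bond. C4-O7 rises to a triple bond, drawn with a formal negative charge on C4 and a formal positive charge on O7. In the diene, C8 and C9 are methylene ends. A reaction energy is the difference between the separate, relaxed molecules of the two sides; only the level of the energy changes: the geometries are those of B3LYP-D3(BJ)/def2-SVP; electronic energies in the gas phase are used throughout. The reaction energy of this step is 24.2 kcal/mol at M06-2X/def2-TZVP, 25.7 kcal/mol at ωB97M-V/def2-TZVP; the shift is +1.5 kcal/mol. For this class (454 counted steps), shifts run from +1.0 kcal/mol to +2.6 kcal/mol in eight cases of ten, with a median of +1.8 kcal/mol; this step, one of those counted, lies inside that span. On a further step of the class, add 1.8 kcal/mol to the value at M06-2X/def2-TZVP, and the result estimates its reaction energy at ωB97M-V/def2-TZVP, usually to within 0.8 kcal/mol, as far as that span reaches from the median; that margin is on the change of level alone. On this step: 24.2 kcal/mol plus 1.8 kcal/mol gives 26.0 kcal/mol; at ωB97M-V/def2-TZVP the calculation gives 25.7 kcal/mol, 0.3 kcal/mol away, inside the margin.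

How often such an estimate holds was counted on some computed cases of the class; for further cases it may hold less often.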